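The task is to follow the step `COC(=O)C[C:5]#[N+:6][S-:9].c1csc([CH:7]=[CH2:2])c1>>COC(=O)C[C:5]1=[N:6][S:9][C@@H:7](c2cccs2)[CH2:2]1` from its reactant end towards its product end, and to say how high its barrier lies, where its transition state comes and in what order its bonds change.

As drawn, from left to right, this step is a 1,3-dipolar cycloaddition of a nitrile sulfide to an alkene.

At the reactant end stand two separate molecules, `COC(=O)C[C:5]#[N+:6][S-:9]` and `c1csc([CH:7]=[CH2:2])c1`. In the nitrile sulfide, a methyl ester group is attached through a methylene group to C5. C5 is triply bonded to N6, N6 carries a formal positive charge, and N6 is bonded to S9, which carries a formal negative charge. The chain of C5, N6 and S9 therefore has a carbon at one end and a sulfur at the other. In the alkene, a thiophene ring is attached at C7, and C7 is double-bonded to C2, the methylene end.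

The reaction as drawn joins the two ends of that chain to the two alkene carbons: C5 to C2 and S9 to C7. Those are the two bonds that form, C5-C2 and S9-C7. C5-N6 is drawn triple on the left and double on the right, and C2-C7 drops to a single bond. The drawn product holds a new five-membered ring and carries no formal charges, and the ester group and the thiophene ring both remain attached to that ring.

From the structures, the answer now turns to the calculation. The level is B3LYP-D3(BJ)/def2-SVP in the gas phase and the energies are given in electronic energy, unless something else is named; a barrier is counted from the complex of the two partners. Here by bond order is meant the Wiberg bond order in the IAO basis.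

The atoms to watch are C5 and C2, then S9 and C7. 1% into the stretch of the path in which the bonds change, the electronic energy at B3LYP-D3(BJ)/def2-SVP in the gas phase stands at 9.3 kcal/mol above the complex of the two partners; C5-C2 is 2.62 Å long (bond order 0.06), S9-C7 is 3.16 Å long (0.05).

How high is the barrier? The calculation gives a 13.0 kcal/mol barrier in electronic energy above the complex of the two partners at B3LYP-D3(BJ)/def2-SVP in the gas phase. Beside it stands a 17.2 kcal/mol barrier in electronic energy above the complex of the two partners at ωB97M-V/def2-TZVP//B3LYP-D3(BJ)/def2-SVP in the gas phase.

Where does the transition state lie? The transition state comes at 23% of the stretch of the path in which the bonds change. Judged by how far the bond changes have come, the transition state is early. The path runs in one stage.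

Do C5-C2 and S9-C7 change together or one after the other? Along the path C5-C2 changes before S9-C7. In detail, C5-C2 is half changed at 32% of the stretch of the path in which the bonds change, and S9-C7 is half changed at 54% of that stretch.

C5 and C2 are worth reading again, and S9 and C7 with them. 26% into the stretch of the path in which the bonds change, the electronic energy at B3LYP-D3(BJ)/def2-SVP in the gas phase stands at 12.9 kcal/mol above the complex of the two partners; C5-C2 is 2.14 Å long (bond order 0.35), S9-C7 is 3.00 Å long (0.20).

At 26% of that stretch the path is not yet at its end: the energy there lies 45.2 kcal/mol above the minimum at the product end of the path. The step has a reaction energy of -32.3 kcal/mol in electronic energy between the minima at the two ends of the path at B3LYP-D3(BJ)/def2-SVP in the gas phase. B3LYP-D3(BJ)/def2-SVP puts this step's reaction energy too high: on the same geometries ωB97M-V/def2-TZVP gives -42.3 kcal/mol.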